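The bonds to be made and broken stand at the named atoms of `C[S@@:8](=[O:3])[C:1](C)(c1ccc([N+](=O)[O-])cc1)[CH3:9]>>C[S:8][OH:3].C[C:1](c1ccc([N+](=O)[O-])cc1)=[CH2:9]`: H9-O3 forms, H9-C9 breaks and C1-S8 breaks. As drawn, from left to right, this step is a sulfoxide syn elimination. The reactant `C[S@@:8](=[O:3])[C:1](C)([CH3:9])c1ccc([N+](=O)[O-])cc1` has three partners on S8: a methyl group, O3 by a double bond, and C1. C1 carries S8, C9, a further methyl group and a phenyl ring with a nitro group para to C1. C9 is itself a methyl carbon, and H9 is one of its three hydrogens. In the reactant, O3 and C9 are linked through S8 and C1. S8 is drawn with a defined configuration, and the product side bears no such mark. Two separate molecules stand on the product side. `C[S:8][OH:3]` is the sulfur fragment: S8 carries its methyl group and O3, and O3 carries the former H9. The bond between sulfur and oxygen is drawn double in the reactant and single in this product. H9 passes from C9 to O3, an atom bonded to S8 alone in the reactant. `[CH2:9]=[C:1](C)c1ccc([N+](=O)[O-])cc1` is the carbon fragment, an alkene in which C9-C1 rises to a double bond. In it C1 bears a methyl group and the nitro-substituted phenyl ring, and C9 is a methylene end with two hydrogens. All energies are electronic energies in the gas phase; by reaction energy is meant the difference between the separate, relaxed molecules of the two sides; both levels are run on one set of geometries, from B3LYP-D3(BJ)/def2-SVP. For this step the calculation gives a reaction energy of 15.5 kcal/mol at M06-2X/def2-TZVP and of 17.7 kcal/mol at ωB97M-V/def2-TZVP: a shift of +2.2 kcal/mol. Among the 121 steps counted for this class, shifts run from +1.5 kcal/mol to +2.4 kcal/mol in eight cases of ten, with a median of +1.9 kcal/mol; this step is among those counted and lies inside that span. For a further step of this class, its reaction energy at M06-2X/def2-TZVP plus 1.9 kcal/mol stands for the one at ωB97M-V/def2-TZVP, allowing 0.5 kcal/mol, as far as that span reaches from the median; what the margin covers is the shift's spread among the counted steps, not the error of either level. Applied to this step, the rule turns 15.5 kcal/mol into 17.4 kcal/mol (plus 1.9 kcal/mol), against 17.7 kcal/mol at ωB97M-V/def2-TZVP; the difference, 0.3 kcal/mol, is inside the margin; taken over unchanged, the value at M06-2X/def2-TZVP would lie 2.2 kcal/mol from the one at ωB97M-V/def2-TZVP.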